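`C[c:1]1[n:8][n:5](-c2ccc(Cl)cc2)[c:7](=O)[o:3]1>>C[C:1]#[N+:8][N-:5]c1ccc(Cl)cc1.O=[C:7]=[O:3]`

`C[c:1]1[n:8][n:5](Cc2ccccc2)[c:7](=O)[o:3]1>>C[C:1]#[N+:8][N-:5]Cc1ccccc1.O=[C:7]=[O:3]`

The two reactions shown share their class: either one, taken from left to right as drawn, is a loss of carbon dioxide from a 1,3,4-oxadiazol-2(3H)-one to a nitrile imine.

The 4-chlorophenyl member and the benzyl member start from the same five-membered ring: two carbons, two adjacent nitrogens and one oxygen, with a methyl group on one ring carbon and a carbonyl oxygen on the other. Each left-hand side is that one ring molecule. Each right-hand side is two molecules: an open chain and carbon dioxide. Two ring bonds are gone in both members: C1-O3 and N5-C7. The chain runs through C1, N8 and N5, with a formal plus charge on N8 and a formal minus charge on N5. C1-N8 is drawn as a triple bond on the right-hand side. C7 and O3 stand in carbon dioxide, where C7-O3 is a double bond. The one group that differs sits on N5 on both sides, directly on an atom that loses a bond. In the 4-chlorophenyl member, N5 carries a benzene ring directly, with chlorine on the ring carbon opposite the point of attachment. In the benzyl member, N5 carries a methylene linked to an unsubstituted phenyl ring. Carbon dioxide carries none of this group.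

Reaction energies are ranked with their signs, the more negative being the lower, and not ranked at 1.0 kcal/mol or less apart; neither the kind of energy nor the medium changes: each number is an electronic reaction energy in the gas phase; either member's reaction energy is a difference between the separate, relaxed molecules of the two sides: right-hand side less left-hand side; the same structures, those optimised at B3LYP-D3(BJ)/def2-SVP, are used at both levels.

At B3LYP-D3(BJ)/def2-SVP the 4-chlorophenyl member shows a reaction energy of 44.4 kcal/mol, the benzyl member one of 49.9 kcal/mol: a difference of 5.5 kcal/mol, and the 4-chlorophenyl member lies lower.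

Taken at ωB97M-V/def2-TZVP, the reaction energy is 48.9 kcal/mol in the 4-chlorophenyl member's case and 53.5 kcal/mol in the benzyl member's: the 4-chlorophenyl member is lower in reaction energy by 4.6 kcal/mol.

Run the benzyl member's reaction forwards and the 4-chlorophenyl member's backwards, on paper: the energy of that exchange is the benzyl member's reaction energy less the 4-chlorophenyl member's.

The step from B3LYP-D3(BJ)/def2-SVP to ωB97M-V/def2-TZVP changes the reaction energy of the 4-chlorophenyl member by +4.5 kcal/mol and that of the benzyl member by +3.6 kcal/mol; with its sign, the difference is +5.5 kcal/mol before and +4.6 kcal/mol after the change, 0.9 kcal/mol apart.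

For 86 counted pairs from 41 reactions of the class, the median sizes are 4.2 kcal/mol for the shift of a reaction energy and 0.2 kcal/mol for the change of a difference; in eight pairs out of ten the change stays at 0.6 kcal/mol or less; ranking is possible at B3LYP-D3(BJ)/def2-SVP for 49 pairs: at ωB97M-V/def2-TZVP the ranking comes out the same in 49, opposite in none, too close to call in none; the pairs counted for the class include this pair.

Given a further pair from this class, the difference at ωB97M-V/def2-TZVP can be put equal to the one at B3LYP-D3(BJ)/def2-SVP, a rule that is off by 0.6 kcal/mol or less eight times out of ten; of the 49 ranked pairs the ranking survives in 49; a difference changes by 0.2 kcal/mol in the median, a reaction energy on its own shifts by 4.2 kcal/mol: at least twice as much; the 0.6 kcal/mol reflects how the differences scatter, not how accurate either level is.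

For this pair the rule is off by 0.9 kcal/mol, a miss outside the 0.6 kcal/mol that covers eight pairs in ten; at B3LYP-D3(BJ)/def2-SVP as at ωB97M-V/def2-TZVP, the lower reaction energy belongs to the 4-chlorophenyl member.

How often such an estimate holds was counted on some computed cases of the class; for further cases it may hold less often.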